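Note to self, reading the drawing of `C[S@:4](=[O:2])[CH2:3][CH2:6]c1cccc(F)c1` atom by atom. S4 carries a methyl group, O2 and the methylene carbon C3. C3 is joined to C6, a second methylene carbon, and C6 bears the fluorophenyl ring, with the fluorine meta to the ring carbon attached to C6. H6 is one of the two hydrogens on C6, and S4 is drawn with a defined configuration. The whole step as drawn: `C[S@:4](=[O:2])[CH2:3][CH2:6]c1cccc(F)c1>>C[S:4][OH:2].Fc1cccc([CH:6]=[CH2:3])c1`. As drawn, from left to right, this step is a sulfoxide syn elimination.

One molecule on the left, two on the right. Trace the connections from the oxygen: O2 to S4, S4 to C3, C3 to C6, C6 to H6. Every reacting atom of the step lies on that one path, with the methyl group hanging off S4 and the ring hanging off C6. The methyl group, the ring and its fluorine appear unchanged on the two sides.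

Two bonds break: H6-C6 and C3-S4. One bond forms: H6-O2. C6-C3 rises to a double bond, and S4-O2 drops to a single bond. What is new on the right: O2 now bears the former H6, and S4 has lost its carbon chain, keeping the methyl group and O2, with no configuration drawn at sulfur. The chain has left as its own molecule, a vinyl group on the ring: C3 is a terminal methylene end with its two hydrogens, and C6 bears one hydrogen and the ring.

Both barriers count from the reactant at its lowest located minimum, at B3LYP-D3(BJ)/def2-SVP in the gas phase, with geometries and harmonic frequencies of that level; in this class one molecule passes through the saddle point. Added here is the change in zero-point energy, the energy that a molecule's vibrations keep even at absolute zero. 23.3 kcal/mol in electronic energy, 19.2 kcal/mol with zero-point energy: a correction of -4.1 kcal/mol. In the 66 reactions counted for this class the median correction is -4.0 kcal/mol, four in five from -4.3 kcal/mol to -3.6 kcal/mol. Among these reactions a correction of -4.0 kcal/mol brought the electronic barrier to the one with zero-point energy, within a margin of 0.4 kcal/mol, in at least four cases in five. What the median correction gives here, 19.3 kcal/mol, misses the computed 19.2 kcal/mol by 0.1 kcal/mol: inside the margin. With the geometries unchanged, a better level, ωB97M-V/def2-TZVP, gives this step an electronic barrier of 34.1 kcal/mol.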